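You asked: when `CC#[N+][O-]` adds to the ring double bond of `COC(=O)C1=CCCC1=O`, which end of the dipole goes to which ring carbon?

Start with what is drawn. The labelled alkene is `COC(=O)[C:1]1=[CH:7]CCC1=O`, a five-membered ring that holds the double bond C1-C7. C1 carries the ester group and is bonded to the ring ketone carbon, while C7 carries a hydrogen and is bonded to a ring methylene group. The partner is `C[C:3]#[N+:4][O-:9]`. Its C3 carries a methyl group and is bonded to N4, and N4 is bonded to O9, which bears the negative formal charge.

Two paths start from these same molecules. On the methoxycarbonyl-bearing carbon at carbon path, C3-C1 and O9-C7 form, giving `COC(=O)[C@@:1]12C(=O)CC[C@@H:7]1[O:9][N:4]=[C:3]2C`. On the methoxycarbonyl-bearing carbon at oxygen path, C3-C7 and O9-C1 form, giving `COC(=O)[C@@:1]12[O:9][N:4]=[C:3](C)[C@@H:7]1CCC2=O`. In both, C1-C7 drops to a single bond, C3-N4 drops from a triple to a double bond, and the reacting atoms form a ring of five atoms at the transition state.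

A forecaster looked at these structures before any calculation. The forecaster reasoned that the ketone and the ester group should make the alkene strongly electron poor. The forecaster thought that the alkene's empty orbital would be concentrated on C7, and mistook C3 for the nucleophilic end of the dipole, which in a nitrile oxide is the oxygen. On that premise, the best orbital match would put C3 onto C7 and O9 onto C1. The forecaster argued that a carbon-carbon bond at C1 would be more demanding than a carbon-oxygen bond there, since the methyl-bearing C3 would have to approach a carbon bearing the ketone and the ester group. The forecaster expected that the methoxycarbonyl-bearing carbon at oxygen path would have the lower barrier. The forecaster guessed a size for the gap as well.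

Now to the energies, where barriers are counted from the separated molecules; unless something else is named they are given in electronic energy, in the gas phase, at ωB97M-V/def2-TZVP//B3LYP-D3(BJ)/def2-SVP. On the order of the two barriers, the blind forecast that the methoxycarbonyl-bearing carbon at oxygen path would have the lower barrier does not hold: the barrier in electronic energy above the separated molecules at ωB97M-V/def2-TZVP//B3LYP-D3(BJ)/def2-SVP in the gas phase on the methoxycarbonyl-bearing carbon at carbon path, 6.4 kcal/mol, is lower than that on the methoxycarbonyl-bearing carbon at oxygen path, 11.9 kcal/mol. The blind forecast of 3.5 kcal/mol for the gap by which the methoxycarbonyl-bearing carbon at oxygen path would lie below the other, both barriers taken in electronic energy above the separated molecules at ωB97M-V/def2-TZVP//B3LYP-D3(BJ)/def2-SVP in the gas phase, came out 9.0 kcal/mol too large.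

In the calculation, the barrier in electronic energy above the separated molecules at ωB97M-V/def2-TZVP//B3LYP-D3(BJ)/def2-SVP in the gas phase of the methoxycarbonyl-bearing carbon at oxygen path lies 5.5 kcal/mol above that of the methoxycarbonyl-bearing carbon at carbon path, and the methoxycarbonyl-bearing carbon at carbon path is favoured over the methoxycarbonyl-bearing carbon at oxygen path, of the paths computed.

What do the two saddle points look like? By bond order is meant the Wiberg bond order in the IAO basis, at B3LYP-D3(BJ)/def2-SVP. One optimised structure has C3-C1 at 2.25 Å and O9-C7 at 2.07 Å at the transition state of the methoxycarbonyl-bearing carbon at carbon path. The other has C3-C7 at 2.07 Å and O9-C1 at 2.42 Å at the transition state of the methoxycarbonyl-bearing carbon at oxygen path.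

How evenly do the two forming bonds share the work on each path? Here the synchronicity at the transition state of the methoxycarbonyl-bearing carbon at oxygen path, 0.66, is smaller than that at the transition state of the methoxycarbonyl-bearing carbon at carbon path, 0.84, and at the transition state of the methoxycarbonyl-bearing carbon at oxygen path, C3-C7 is further along than O9-C1. As for overall progress, the mean share of their change in bond order that the two forming bonds have made at the transition state of the methoxycarbonyl-bearing carbon at carbon path, 31%, and that at the transition state of the methoxycarbonyl-bearing carbon at oxygen path, 28%, are about the same, and the transition state is early in both paths.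

Beyond the saddle points lie the two products, and for these the reaction energy in electronic energy between the separate, relaxed molecules of the two sides at ωB97M-V/def2-TZVP//B3LYP-D3(BJ)/def2-SVP in the gas phase on the methoxycarbonyl-bearing carbon at carbon path, -46.5 kcal/mol, is lower than that on the methoxycarbonyl-bearing carbon at oxygen path, -41.9 kcal/mol. The geometry calculations carry barriers of their own, and there the barrier in electronic energy above the separated molecules at B3LYP-D3(BJ)/def2-SVP in the gas phase on the methoxycarbonyl-bearing carbon at carbon path, 2.4 kcal/mol, is lower than that on the methoxycarbonyl-bearing carbon at oxygen path, 6.5 kcal/mol.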